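The reactant `C[c:3]1[n:8][n:1][c:9](O)[n:4][cH:6]1` is a six-membered ring of three carbons and three nitrogens. C3 carries a methyl group and sits between N8 and C6. C9 carries a hydroxyl group and sits between N1 and N4. C6 bears only a hydrogen and links C3 to N4, while N8 and N1 are bonded to each other. In the product `C[C-:3]=[N+:8]=[N:1][C:9]1(O)[N:4]=[CH:6]1` the six-membered ring is gone. C9 keeps its hydroxyl group and now belongs to a three-membered ring with N4 and C6; outside that ring, C9 is still joined to N1, and the chain runs on through N8, drawn with a positive formal charge, to C3, drawn with a negative formal charge and still holding its methyl group.

Two changes can be read directly from these drawings. C3-C6 breaks, which opens the six-membered ring, and C9-C6 forms, which closes the three-membered one. At the saddle point the reacting atoms form a ring of five atoms.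

The saddle point and the minima on both sides of it were optimised at B3LYP-D3(BJ)/def2-SVP; each other level enters as a single point on those geometries. Two questions are then open. How high is the barrier for exchanging one carbon-carbon bond for another in this way? And by how much does that number move when the level is changed on the same set of geometries?

As to conventions, energies are given in electronic energy at B3LYP-D3(BJ)/def2-SVP in the gas phase, unless something else is named, and a barrier is counted from the minimum at the reactant end of the path. For this ring contraction the calculation gives a 109.5 kcal/mol barrier in electronic energy above the minimum at the reactant end of the path at B3LYP-D3(BJ)/def2-SVP in the gas phase. Going through the other levels in turn, the calculation gives a 109.4 kcal/mol barrier in electronic energy above the minimum at the reactant end of the path at B3LYP/def2-SVP//B3LYP-D3(BJ)/def2-SVP in the gas phase. The next level yields a 109.1 kcal/mol barrier in electronic energy above the minimum at the reactant end of the path at M06-2X/def2-TZVP//B3LYP-D3(BJ)/def2-SVP in the gas phase. The remaining level yields a 110.5 kcal/mol barrier in electronic energy above the minimum at the reactant end of the path at ωB97M-V/def2-TZVP//B3LYP-D3(BJ)/def2-SVP in the gas phase.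

The reaction energies are taken in the same sequence. At the geometry's own level the calculation gives a 91.1 kcal/mol reaction energy in electronic energy between the minima at the two ends of the path at B3LYP-D3(BJ)/def2-SVP in the gas phase. Then comes an 89.3 kcal/mol reaction energy in electronic energy between the minima at the two ends of the path at B3LYP/def2-SVP//B3LYP-D3(BJ)/def2-SVP in the gas phase. The calculation further gives an 87.8 kcal/mol reaction energy in electronic energy between the minima at the two ends of the path at M06-2X/def2-TZVP//B3LYP-D3(BJ)/def2-SVP in the gas phase, and finally a 92.6 kcal/mol reaction energy in electronic energy between the minima at the two ends of the path at ωB97M-V/def2-TZVP//B3LYP-D3(BJ)/def2-SVP in the gas phase.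

There remain the shifts of the barrier against the geometry's own level. According to the calculation, in electronic energy in the gas phase, the change from B3LYP-D3(BJ)/def2-SVP to B3LYP/def2-SVP//B3LYP-D3(BJ)/def2-SVP moves the barrier, counted from the minimum at the reactant end of the path, by 0.2 kcal/mol, which counts as about the same. Likewise, in electronic energy in the gas phase, the change from B3LYP-D3(BJ)/def2-SVP to M06-2X/def2-TZVP//B3LYP-D3(BJ)/def2-SVP moves the barrier, counted from the minimum at the reactant end of the path, by 0.4 kcal/mol, which counts as about the same. For the remaining level, in electronic energy in the gas phase, the change from B3LYP-D3(BJ)/def2-SVP to ωB97M-V/def2-TZVP//B3LYP-D3(BJ)/def2-SVP moves the barrier, counted from the minimum at the reactant end of the path, by 1.0 kcal/mol, which counts as about the same.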